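`COC[NH2+:2][BH3-:1].C[CH:7]=[O:5]`

What does swapping the hydrogen on the carbonyl carbon for a methyl group do to the step in which a boron-nitrogen compound hands two hydrogens to a carbonyl partner?

The single change stands on C7: a methyl group in `CC=O`, a hydrogen in `C=O`. The other reactant, `[BH3-][NH2+]COC`, is identical in both. The methyl member is drawn as `COC[NH2+:2][BH3-:1].C[CH:7]=[O:5]>>COC[NH:2][BH2:1].C[CH2:7][OH:5]`. Reading the labels across the arrow, H2 passes from N2 to O5 and H1 passes from B1 to C7. H2-O5 and H1-C7 form, H2-N2 and B1-H1 break, and C7-O5 drops to a single bond. C7 is an atom that gains a bond, and the varied group stands directly on it. How high is the barrier in each member? How long are the forming bonds at the transition state, what charge sits on C7, and where does the step end?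

The barrier comes first. What follows is electronic energy at ωB97M-V/def2-TZVP on geometries from B3LYP-D3(BJ)/def2-SVP in the gas phase wherever nothing else is named, with each barrier counted from the separated molecules. From the hydrogen member to the methyl member the barrier in electronic energy above the separated molecules at ωB97M-V/def2-TZVP//B3LYP-D3(BJ)/def2-SVP in the gas phase goes up by 4.4 kcal/mol, from 2.5 kcal/mol to 6.9 kcal/mol.

Now the two saddle points. By bond order is meant the Wiberg bond order in the IAO basis, by charge the IAO charge, at B3LYP-D3(BJ)/def2-SVP. Where on the path do they lie? The transition state is early in both members. The varied group stands on C7. The bond to ask about next is H1-C7, which ends on that atom. In the calculation, H1-C7 at the transition state of the hydrogen member, 1.39 Å, is shorter than that bond at the transition state of the methyl member, 1.43 Å. The other new bond ends on O5, the neighbour of C7. There, H2-O5 at the transition state of the hydrogen member, 1.40 Å, is longer than that bond at the transition state of the methyl member, 1.34 Å. The two breaking bonds and the charges on the atoms around them come next. The two members are about the same in the H2-N2 distance, the B1-H1 distance, the charge on H2, the charge on N2, the charge on H1 and the charge on O5, all at the transition state.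

What about the charge on the atom that carries the group? The charge on C7 at the transition state of the methyl member, 0.20 e, is more positive than that at the transition state of the hydrogen member, 0.05 e. At B1, the atom that H1 leaves, the charge on B1 at the transition state of the hydrogen member, -0.17 e, is more positive than that at the transition state of the methyl member, -0.20 e.

How evenly do the bonds change within each member? At the transition state of the methyl member, H2-O5 and H2-N2 are about equally far along, and at the transition state of the methyl member, B1-H1 and H1-C7 are about equally far along. For the other member, H2-O5 and H2-N2 are about equally far along at the transition state of the hydrogen member, and at the transition state of the hydrogen member, B1-H1 and H1-C7 are about equally far along. Across those pairs, at the transition state of the hydrogen member, H2-O5 is less advanced than H1-C7.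

The step ends in `BNCOC` with `CCO` for the methyl member and with `CO` for the hydrogen member. Between these ends and the starting molecules, the reaction energy in electronic energy between the separate, relaxed molecules of the two sides at ωB97M-V/def2-TZVP//B3LYP-D3(BJ)/def2-SVP in the gas phase for the methyl member, -22.0 kcal/mol, is higher than that for the hydrogen member, -27.8 kcal/mol. Turning back to the barrier, the barrier in electronic energy above the separated molecules at B3LYP-D3(BJ)/def2-SVP in the gas phase for the hydrogen member, -4.8 kcal/mol, is lower than that for the methyl member, 0.7 kcal/mol.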